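Look at what sits on the reacting atoms in `CC[C:1](C)=[N+:6]=[N-:5].c1coc(C[C:7]#[CH:2])n1>>CC[C@:1]1(C)[N:6]=[N:5][CH:2]=[C:7]1Cc1ncco1`. The diazo carbon C1 carries a methyl and an ethyl group, and N5 stands at the free end of the diazo group. On the alkyne, C7 carries a methylene that links to the oxazole ring, while C2 carries a single hydrogen. As drawn, from left to right, this step is a 1,3-dipolar cycloaddition of a diazo compound to an alkyne.

What must change? C1-C7 forms, N5-C2 forms, and a ring of five atoms closes. C1-N6 drops to a single bond, and C2-C7 drops from a triple to a double bond. In the product, C1 has no hydrogen and binds two alkyl groups, N6 and C7.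

How high should the barrier be, from the structures alone? The forecaster reasoned that the two alkyl groups would make the diazo compound a strong nucleophilic dipole. It judged the electronic match with an unactivated alkyne to be modest. It reasoned that joining C1 to C7 would bring the two most substituted atoms together and that this would raise the barrier. And how much energy should the step release? The forecaster expected a strongly exothermic step from two new sigma bonds replacing two pi bonds. It reasoned that the quaternary centre at C1 would hold that energy back from the largest values.

Now to the calculation. For what follows, unless the sentence names something else, read every energy as electronic energy at ωB97M-V/def2-TZVP on geometries from B3LYP-D3(BJ)/def2-SVP in the gas phase and every barrier as measured from the separated molecules. The calculation gives a barrier that comes to 10.3 kcal/mol above the separated molecules, in electronic energy at ωB97M-V/def2-TZVP//B3LYP-D3(BJ)/def2-SVP in the gas phase. The blind forecast of 19.0 kcal/mol for the barrier in electronic energy above the separated molecules at ωB97M-V/def2-TZVP//B3LYP-D3(BJ)/def2-SVP in the gas phase lies 8.7 kcal/mol over the calculated value.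

What do other levels give for this same saddle point? The barrier in electronic energy above the separated molecules in the gas phase, always with the saddle point and the minima on both sides as optimised at B3LYP-D3(BJ)/def2-SVP, comes to 6.8 kcal/mol at B3LYP-D3(BJ)/def2-SVP, 9.3 kcal/mol at M06-2X/6-311+G(d,p), 12.0 kcal/mol at M06-2X/def2-TZVP, 10.0 kcal/mol at ωB97X-D/6-311+G(d,p) and 10.3 kcal/mol at ωB97M-V/def2-TZVP. How far does each level move the barrier? With B3LYP-D3(BJ)/def2-SVP as the reference, M06-2X/6-311+G(d,p)//B3LYP-D3(BJ)/def2-SVP gives a barrier, counted from the separated molecules, that is 2.5 kcal/mol higher, in electronic energy in the gas phase. Then, with B3LYP-D3(BJ)/def2-SVP as the reference, M06-2X/def2-TZVP//B3LYP-D3(BJ)/def2-SVP gives a barrier, counted from the separated molecules, that is 5.2 kcal/mol higher, in electronic energy in the gas phase. Finally, with B3LYP-D3(BJ)/def2-SVP as the reference, ωB97X-D/6-311+G(d,p)//B3LYP-D3(BJ)/def2-SVP gives a barrier, counted from the separated molecules, that is 3.2 kcal/mol higher, in electronic energy in the gas phase.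

Where does the step lead? The path has a reaction energy of -57.0 kcal/mol between the minima at the two ends of the path, in electronic energy at ωB97M-V/def2-TZVP//B3LYP-D3(BJ)/def2-SVP in the gas phase. It also has a reaction energy of -52.1 kcal/mol between the minima at the two ends of the path, in electronic energy at B3LYP-D3(BJ)/def2-SVP in the gas phase. The step reaches a reaction energy of -63.0 kcal/mol between the separate, relaxed molecules of the two sides, in electronic energy at ωB97M-V/def2-TZVP//B3LYP-D3(BJ)/def2-SVP in the gas phase. The blind forecast of -42.0 kcal/mol for the reaction energy in electronic energy between the separate, relaxed molecules of the two sides at ωB97M-V/def2-TZVP//B3LYP-D3(BJ)/def2-SVP in the gas phase lies 21.0 kcal/mol over the calculated value.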